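The question is which bonds this step makes and breaks, between which atoms, and what stands at those atoms. In the reactant `CCc1ccc[c:1]([O:2]/[C:7](C)=[N:3]/C)c1`, the ring carbon C1 bears O2, and an ethyl group sits meta to C1 on the same benzene ring; in the product `CCc1ccc[c:1]([N:3](C)[C:7](C)=[O:2])c1`, C1 bears N3. As drawn, from left to right, this step is a Chapman rearrangement. The reactant is an aryl imidate: O2 is joined by single bonds to C1 and to C7, C7 carries a methyl group and a double bond to N3, and N3 carries a second methyl group. The product is an aryl amide: N3 is joined by single bonds to C1, to C7 and to its methyl group, and C7 carries its methyl group and a double bond to O2. Both ring neighbours of C1 carry hydrogen, and N3 carries no hydrogen on either side. On the product side C1-N3 is new, and C1-O2 is gone. O2-C7 rises to a double bond, and C7-N3 drops to a single bond. The geometries come from B3LYP-D3(BJ)/def2-SVP and stay the same at both levels; electronic energies in the gas phase are used throughout; a reaction energy is the difference between the reactant and the product, each at its lowest located minimum. From B3LYP-D3(BJ)/def2-SVP to B3LYP-D3(BJ)/def2-TZVP this step's reaction energy goes from -21.4 kcal/mol to -20.4 kcal/mol, a shift of +1.0 kcal/mol. For this class (151 counted steps), the median shift is +1.0 kcal/mol and eight of ten fall between +0.2 kcal/mol and +1.6 kcal/mol; among those counted, this step lies inside that span. As to a further step of the class, the reaction energy at B3LYP-D3(BJ)/def2-TZVP is estimated as the one at B3LYP-D3(BJ)/def2-SVP plus 1.0 kcal/mol, usually to within 0.8 kcal/mol (how far that span reaches from its median); the margin is on the shift between the two levels alone, not on how accurate either level is. On this step -21.4 kcal/mol plus 1.0 kcal/mol gives -20.4 kcal/mol, which is the value computed at B3LYP-D3(BJ)/def2-TZVP to the tenth.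

How often such an estimate holds was counted on some computed cases of the class; for further cases it may hold less often.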